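Here is the reaction as drawn, and I want you to begin with the groups that sit on its reacting atoms: `C[n:7]1[n:5][c:3](-c2ccc(Cl)cc2)[o:2][c:4]1=O>>C[N-:7][N+:5]#[C:3]c1ccc(Cl)cc1.O=[C:4]=[O:2]`. The step drawn here, read from left to right, is a loss of carbon dioxide from a 1,3,4-oxadiazol-2(3H)-one to a nitrile imine.

What do you see on the left, in `C[n:7]1[n:5][c:3](-c2ccc(Cl)cc2)[o:2][c:4]1=O`? N7 carries a methyl group. C3 carries a para-chlorophenyl group, with the chlorine on the phenyl carbon opposite the one bonded to C3. C4 carries an oxygen outside the ring, drawn as a carbonyl group. N5 and O2 carry no group at all.

How are these atoms linked? They make a five-membered ring: N7 is bonded to N5, N5 to C3, C3 to O2, O2 to C4, and C4 to N7. O2 is the ring oxygen, and its two neighbours are C3 and C4. N5 has N7 and C3 as its neighbours.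

Which bonds must break? Two of them: C3-O2 and N7-C4. Cut the ring at those two places and you have two fragments, one holding C4, O2 and the carbonyl oxygen, the other holding C3, N5 and N7. One molecule stands on the left and two stand on the right, and no partner joins in.

What is new on the right? The first fragment is `O=[C:4]=[O:2]`, where C4-O2 rises to a double bond and C4 bears two double bonds to oxygen. The second fragment is the open chain `C[N-:7][N+:5]#[C:3]c1ccc(Cl)cc1`, where C3-N5, a double bond in the ring as drawn, rises to a triple bond. C3 keeps its para-chlorophenyl group and N7 keeps its methyl group, while N5 now bears a formal positive charge and N7 a formal negative charge.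

B3LYP-D3(BJ)/def2-SVP for energies, geometries and harmonic frequencies alike, an ideal gas at 298.15 K and 1 atm; in this class one molecule passes through the saddle point, and barriers count from the reactant at its lowest located minimum. The Gibbs free energy of activation is the electronic barrier plus the changes in zero-point energy and thermal enthalpy, plus the entropy term, which is minus the temperature times the change in entropy. 55.0 kcal/mol in electronic energy, 50.5 kcal/mol in free energy: a correction of -4.5 kcal/mol. One molecule keeps its translation and nearly all its rotation: the entropy term alone comes to -2.0 kcal/mol. Four in five of 83 counted reactions of the class show a correction from -5.7 kcal/mol to -4.2 kcal/mol, median -5.0 kcal/mol; here it lies inside that range. Taking 5.0 kcal/mol off the electronic barrier of each of these reactions gave the one in free energy to within 0.8 kcal/mol in at least four cases in five: the margin to keep. 55.0 kcal/mol less 5.0 kcal/mol leaves 50.0 kcal/mol; computed: 50.5 kcal/mol; the gap, 0.5 kcal/mol, lies inside the margin.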